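Which bonds change in the step `C[CH2:2][C:5](C)(C)[NH:4][CH2:9]O>>C[C-:5](C)/[NH+:4]=[CH:9]\O.C[CH3:2]`, and what barrier does it have? C2-H9 has to be made, and C5-C2 and C9-H9 have to be broken. Steps of two public data sets, computed anew, with the same pattern of forming, breaking and order-changing bonds between the same elements make up its class. The reactant is an open-chain secondary amine whose nitrogen, N4, bears one hydrogen and two carbon groups. One group is attached through C5, a carbon with no hydrogen that also carries two methyl groups and an ethyl group. C2 is the methylene carbon of that ethyl group, bound to C5 on one side and to a methyl group on the other, with two hydrogens of its own. The other group on N4 is attached through C9, a carbon that carries a hydroxyl group and two hydrogens, one of which is H9. The chain of heavy atoms between the two ends of the change runs C2, C5, N4, C9, so H9 starts on one end of that chain and finishes on the other. No ring stands in any of the three molecules as drawn. One molecule gives two in this step. H9 passes from C9 to C2 in the same step in which the ethyl group is cut from C5, and the ethyl group with H9 on it leaves as ethane. What is new in the other product is a pair of formal charges and a double bond: C5 bears a formal negative charge beside its two methyl groups, N4 bears a formal positive charge and keeps its hydrogen, and a double bond is drawn from N4 to the carbon with the hydroxyl group, which now has one hydrogen. Both barriers are electronic energies in the gas phase, counted from the minimum at the reactant end of the path, on geometries from B3LYP-D3(BJ)/def2-SVP. From B3LYP/def2-SVP to B3LYP-D3(BJ)/def2-SVP this step's barrier goes from 76.3 kcal/mol to 76.3 kcal/mol: by 0.0 kcal/mol. Over 79 steps of the class, computed alike, that change has a median of -0.2 kcal/mol; its middle eight tenths run from -0.6 kcal/mol to +0.7 kcal/mol: this step lies inside that span. Between B3LYP/def2-SVP and B3LYP-D3(BJ)/def2-SVP the class's median move is small, -0.2 kcal/mol: on a next step of this class computed alike it is the allowance that counts: 0.9 kcal/mol around the barrier at B3LYP/def2-SVP with the median added, as in eight of ten or more of these steps. This step's own sum, 76.1 kcal/mol, misses its barrier at B3LYP-D3(BJ)/def2-SVP by 0.2 kcal/mol: within the allowance; with nothing added the two barriers lie 0.0 kcal/mol apart; this step is one of the 79 steps counted. With the geometries unchanged, a better level, ωB97M-V/def2-TZVP, gives this step a barrier of 87.4 kcal/mol.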